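`CO[C:9]1=[C:6](C2OCCO2)[CH2:8][S:7](=O)(=O)[CH2:4]1>>CO[C:9]([C:6](C1OCCO1)=[CH2:8])=[CH2:4].O=[S:7]=O`

`CO[C:9]1=[C:6](OC(C)C)[CH2:8][S:7](=O)(=O)[CH2:4]1>>CO[C:9]([C:6](OC(C)C)=[CH2:8])=[CH2:4].O=[S:7]=O`

The two reactions shown share their class: either one, taken from left to right as drawn, is a cheletropic loss of sulfur dioxide from a 3-sulfolene to a diene.

The 1,3-dioxolan-2-yl member and the isopropoxy member differ in one group, the one on C6. In the 1,3-dioxolan-2-yl member that group is a five-membered ring with two oxygen atoms, tied to C6 through the ring carbon between those oxygens; in the isopropoxy member it is an isopropyl group tied to C6 through oxygen. On the left-hand side of each reaction stands one molecule: a five-membered ring made of C4, S7, C8, C6 and C9, with two oxygen atoms on S7 and a double bond between C6 and C9. On the right-hand side stand two molecules: sulfur dioxide, which holds S7 with its oxygens, and an open chain of the four carbons C4, C9, C6 and C8. C8-S7 and C4-S7 break, and the ring is gone. C6-C9 drops to a single bond. C8-C6 rises to a double bond, and so does C9-C4. The changed group sits on C6 on both sides, an atom whose bonds change. C6 is joined to C8, one of the two carbons bonded to S7 on the left-hand side.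

The same structures, optimised at B3LYP-D3(BJ)/def2-SVP, are used for both kinds of energy, and the harmonic frequencies come from that level; lower means more negative or less positive, and a lower member is named only where the two differ by more than 1.0 kcal/mol; the reaction energies compared come from the single level B3LYP-D3(BJ)/def2-SVP, for the gas phase; a reaction energy is, for both members, the difference between the separate, relaxed molecules of the two sides, left-hand side subtracted from right-hand side; in the free energies the temperature is 298.15 K and each molecule is an ideal gas at 1 atm; where one molecule becomes two, vibration is traded for the free motion of a further molecule, and the entropy so gained puts the reaction energy in free energy below the electronic one.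

The reaction energies in electronic energy are 5.6 kcal/mol (the 1,3-dioxolan-2-yl member) and 2.4 kcal/mol (the isopropoxy member): a difference of 3.2 kcal/mol, and the isopropoxy member lies lower.

Taken in free energy, the reaction energy is -9.2 kcal/mol in the 1,3-dioxolan-2-yl member's case and -13.8 kcal/mol in the isopropoxy member's; the difference comes to 4.6 kcal/mol, and the lower value belongs to the isopropoxy member.

Subtracting the 1,3-dioxolan-2-yl member's reaction energy from the isopropoxy member's gives the energy of a formal exchange: the isopropoxy member's reaction forwards, the 1,3-dioxolan-2-yl member's backwards.

The 1,3-dioxolan-2-yl member's reaction energy shifts by -14.8 kcal/mol between electronic energy and free energy; the isopropoxy member's shifts by -16.2 kcal/mol; the difference between the two changes by 1.4 kcal/mol, from -3.2 kcal/mol to -4.6 kcal/mol.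

In this class, where 365 pairs of 285 reactions are counted, one reaction energy shifts by 16.4 kcal/mol and a pair's difference by 0.4 kcal/mol (median sizes); in eight pairs out of ten the difference changes by 0.8 kcal/mol at most; of 269 pairs with a lower member in electronic energy, that member is still the lower in free energy in 248, the other one in none, and the call is too close in 21; this pair was itself counted.

For one more pair from the class, take the difference as it stands in electronic energy and use that value in free energy: eight pairs out of ten stay within 0.8 kcal/mol; of the 269 ranked pairs the ranking survives in 248; single reaction energies are shifted at least twice as much, 16.4 kcal/mol against 0.4 kcal/mol in the median; the counts compare one setting with the other and give no verdict on the harmonic treatment.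

Carried over unchanged, this pair's difference would be off by 1.4 kcal/mol, outside the 0.8 kcal/mol allowed; the isopropoxy member stays the lower member, in electronic energy and in free energy.

How often such an estimate holds was counted on some computed cases of the class; for further cases it may hold less often.

With the geometries unchanged, a better level, ωB97M-V/def2-TZVP, gives electronic reaction energies of +15.7 kcal/mol for the 1,3-dioxolan-2-yl member and +11.2 kcal/mol for the isopropoxy member.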